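Let us start with what the forecaster could see, and what it could see nothing of. On the board it had the reactant `CCN(N)CC=O` and the product `CCOC1CN1N`, the bonds that change, the level of theory and the medium. It had no energy, no length and no bond order from the calculation.

We read the drawn structures for ourselves. With labels the step is `C[CH2:8][N:3](N)C[CH:7]=[O:2]>>C[CH2:8][O:2][CH:7]1C[N:3]1N`. N3 carries the ethyl group through C8, an amino group, and a methylene group that leads on to the aldehyde carbon C7. In the product N3-C7 forms, and a ring of three atoms closes from N3, C7 and that methylene carbon. C8-N3 breaks and C8-O2 forms, so the ethyl group ends up on oxygen. C7-O2 drops to a single bond. At the saddle point the reacting atoms N3, C7, O2 and C8 make up a ring of four atoms.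

Now the forecast. The forecaster pictured the lone pair on nitrogen attacking the aldehyde carbon and pushing the carbonyl pi electrons onto oxygen. It reasoned that the oxygen would then pull the alkyl group off the nitrogen. The forecaster argued that a saturated primary carbon would have to pass between the two heteroatoms with a stretched partial bond on each side. It expected the breaking bond to nitrogen to be the more stretched of the two. For the barrier, the forecaster reasoned that alkyl groups migrate between heteroatoms less willingly than hydrogen or acyl groups. It thought that closing the small ring and giving up the carbonyl group would add to the cost. The amino group on nitrogen and the methyl group on the migrating carbon were thought to change the outcome only slightly. The saddle point was expected to be central.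

We turn to the computed geometry and begin at the migrating carbon. Toward oxygen, the optimised saddle point has a C8-O2 distance of 2.17 Å at the transition state, to be set beside a C8-O2 distance of 1.42 Å at the product end of the path. On this contact, the blind forecast of 2.05 Å for C8-O2 at the transition state is 0.12 Å shorter than the calculated value and counts as a hit. On the nitrogen side we start from a C8-N3 distance of 1.46 Å at the reactant end of the path, and the saddle point shows a C8-N3 distance of 2.22 Å at the transition state. The forecast of 2.15 Å for C8-N3 is 0.07 Å shorter than the calculated value and counts as a hit. The ring-closing contact comes in with an N3-C7 distance of 1.50 Å, against an N3-C7 distance of 1.46 Å at the product end of the path.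

How high is the climb? A word on conventions before we write it up: energies are given in electronic energy at ωB97M-V/def2-TZVP//B3LYP-D3(BJ)/def2-SVP in the gas phase, unless something else is named, and a barrier is counted from the minimum at the reactant end of the path. We check the spread among the methods, and keeping the structures of the saddle point and of the minima on both sides as B3LYP-D3(BJ)/def2-SVP gave them, the barrier in electronic energy above the minimum at the reactant end of the path in the gas phase is 84.7 kcal/mol at B3LYP-D3(BJ)/def2-SVP, 88.4 kcal/mol at M06-2X/def2-TZVP and 87.7 kcal/mol at ωB97M-V/def2-TZVP. The value we keep on the board is an 87.7 kcal/mol barrier in electronic energy above the minimum at the reactant end of the path at ωB97M-V/def2-TZVP//B3LYP-D3(BJ)/def2-SVP in the gas phase. For that quantity, the blind forecast of 57.0 kcal/mol for the barrier in electronic energy above the minimum at the reactant end of the path at ωB97M-V/def2-TZVP//B3LYP-D3(BJ)/def2-SVP in the gas phase lies 30.7 kcal/mol under the calculated value. Across the whole step the calculation finds an 18.4 kcal/mol reaction energy in electronic energy between the minima at the two ends of the path at ωB97M-V/def2-TZVP//B3LYP-D3(BJ)/def2-SVP in the gas phase.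

Finally we ask how far each bond has come at the saddle point. For the bookkeeping, charges are IAO charges and bond orders are Wiberg bond orders in the IAO basis, at B3LYP-D3(BJ)/def2-SVP. The ring closure comes up as follows: N3-C7 has made 87% of its change in bond order at the transition state. For the two bonds to the migrating carbon, C8-N3 has made 62% of its change in bond order, and C8-O2 has made 38% of its change in bond order. Over the set, the three forming and breaking bonds have made 62% of their change in bond order on average. Where that puts the saddle point along the path is the remaining question, and the blind forecast that the transition state would be central does not hold: this is a late transition state.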